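`Br[c:10]1[n:1][n:7][cH:3][n:6][n:9]1.C[C:2]#[CH:5]>>C[C:2]1=[CH:5][C@:10]2(Br)[N:1]=[N:7][C@H:3]1[N:6]=[N:9]2`

`O=[N+]([O-])c1cccc(-[c:10]2[n:1][n:7][cH:3][n:6][n:9]2)c1.C[C:2]#[CH:5]>>C[C:2]1=[CH:5][C@:10]2(c3cccc([N+](=O)[O-])c3)[N:1]=[N:7][C@H:3]1[N:6]=[N:9]2`

The pair shown is made of two reactions of a single class: each time, from left to right as drawn, a Diels-Alder reaction of an azine with an alkyne.

Both reactions have the same alkyne on the left-hand side, propyne, with its methyl group on C2 and its hydrogen on C5. Both also start from the same six-membered ring of four nitrogens and two carbons, running C10, N1, N7, C3, N6, N9 and back to C10. On the right-hand side of each reaction stands a single bicyclic molecule, with C10 and C3 as its bridgeheads and three bridges between them: N1-N7, N9-N6 and C5-C2. The right-hand side has two bonds that the left-hand side lacks: C10-C5 forms and C3-C2 forms. No pair of bonded atoms on the left-hand side is left unbonded on the right-hand side. Within the old ring, C10-N9, C10-N1, N6-C3 and N7-C3 each drops to a single bond, while N9-N6 and N1-N7 each rises to a double bond. C5-C2 is a triple bond on the left-hand side and a double bond on the right-hand side. The one group that is changed stands on C10, an atom whose bonds change, on both sides of the reaction: a bromine atom in the bromo member, a 3-nitrophenyl ring in the 3-nitrophenyl member. In the 3-nitrophenyl member, the ring is joined to C10 directly and its nitro group stands further off.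

What is compared throughout is the reaction energy at B3LYP-D3(BJ)/def2-SVP in the gas phase; reaction energies are ranked with their signs, the more negative being the lower, and not ranked at 1.0 kcal/mol or less apart; the same structures, optimised at B3LYP-D3(BJ)/def2-SVP, are used for both kinds of energy, and the harmonic frequencies come from that level; right-hand side less left-hand side, taken between the separate, relaxed molecules of the two sides: that is either member's reaction energy; in the free energies the temperature is 298.15 K and each molecule is an ideal gas at 1 atm; a product that is one molecule has less free motion than the two reactants had, and only the free energy counts that loss of entropy.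

The bromo member's reaction energy in electronic energy amounts to -39.5 kcal/mol, the 3-nitrophenyl member's to -35.6 kcal/mol; the bromo member's reaction energy is the lower of the two, by 3.9 kcal/mol.

For the reaction energy in free energy the calculation returns -23.7 kcal/mol for the bromo member and -20.5 kcal/mol for the 3-nitrophenyl member; the two differ by 3.2 kcal/mol, with the bromo member the lower.

Run the 3-nitrophenyl member's reaction forwards and the bromo member's backwards, on paper: the energy of that exchange is the 3-nitrophenyl member's reaction energy less the bromo member's.

The bromo member's reaction energy shifts by +15.8 kcal/mol between electronic energy and free energy; the 3-nitrophenyl member's shifts by +15.1 kcal/mol; the difference reads +3.9 kcal/mol in electronic energy and +3.2 kcal/mol in free energy and so changes by 0.7 kcal/mol.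

The count for this class covers 100 pairs built from 84 reactions: signs aside, the median is 16.9 kcal/mol for a reaction energy's shift and 1.0 kcal/mol for a difference's change, and 1.6 kcal/mol bounds the change in eight pairs out of ten; of 82 pairs with a lower member in electronic energy, that member is still the lower in free energy in 77, the other one in none, and the call is too close in 5; this pair was itself counted for the class.

For one more pair from the class, the difference in electronic energy is kept as the estimate in free energy, with 1.6 kcal/mol either way covering eight cases out of ten; the ranking is kept in 77 of 82 ranked pairs; a difference changes by 1.0 kcal/mol in the median, a reaction energy on its own shifts by 16.9 kcal/mol: at least twice as much; the counts compare one setting with the other and give no verdict on the harmonic treatment.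

Carried over unchanged, this pair's difference would be off by 0.7 kcal/mol, within the 1.6 kcal/mol allowed; the bromo member stays the lower member, in electronic energy and in free energy.

How often such an estimate holds was counted on some computed cases of the class; for further cases it may hold less often.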